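The structures in `C/[N+:3]([O-:5])=[CH:7]/c1cccc(C#N)c1.CC(=O)[C:4]#[CH:9]>>CC(=O)[C:4]1=[CH:9][O:5][N:3](C)[C@@H:7]1c1cccc(C#N)c1` show which groups sit beside the reacting atoms. C7 of the nitrone carries one hydrogen and an aryl ring with a cyano group in the meta position, and it is doubly bonded to N3. N3 bears a methyl group and the formal positive charge, while O5 on N3 bears the formal negative charge. In the alkyne, C4 carries the acetyl group and C9 is the terminal carbon with its hydrogen. The step drawn here, read from left to right, is a 1,3-dipolar cycloaddition of a nitrone to an alkyne. Two bonds form, C7-C4 and O5-C9, and a ring of five atoms closes, running C4, C9, O5, N3, C7. C7-N3 drops to a single bond. C4-C9, a triple bond on the left, stands as a double bond in the ring, with the acetyl group still on C4.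

From the structures one would expect a price for the conjugation lost on the way to the saddle point. The forecaster reasoned that the acetyl group and the triple bond would part with theirs (probably a mistake, as the acetyl group stays conjugated with the remaining C4-C9 pi bond), and that the nitrone would lose its own. The forecaster reasoned that pi bonds would be traded for sigma bonds in a stable ring, so the step should release energy. The forecaster mistakenly expected an unsaturated ring to give back less energy than an alkene partner would, when cycloaddition to an alkyne normally releases more.

For what comes next, energies are given in electronic energy at ωB97M-V/def2-TZVP//B3LYP-D3(BJ)/def2-SVP in the gas phase and a barrier is counted from the separated molecules, unless something else is named. The calculation finds a barrier that comes to 8.7 kcal/mol in electronic energy above the separated molecules at ωB97M-V/def2-TZVP//B3LYP-D3(BJ)/def2-SVP in the gas phase. The blind forecast of 15.0 kcal/mol for the barrier in electronic energy above the separated molecules at ωB97M-V/def2-TZVP//B3LYP-D3(BJ)/def2-SVP in the gas phase was 6.3 kcal/mol too high.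

The other starting point is the complex of the two molecules at the reactant end of the path. From there the climb is a barrier that comes to 17.7 kcal/mol in electronic energy above the complex of the two partners at ωB97M-V/def2-TZVP//B3LYP-D3(BJ)/def2-SVP in the gas phase. Counted from the complex of the two partners the barrier in electronic energy at B3LYP-D3(BJ)/def2-SVP in the gas phase is 11.1 kcal/mol higher than counted from the separated molecules. Keep basis-set superposition in mind: with a double-zeta basis, partners that sit close use each other's basis functions, so the complex and the saddle point both come out a few kcal/mol too low relative to the separated molecules.

The level of theory is the next thing to vary, on unchanged geometries. With the saddle point and the minima on both sides kept as optimised at B3LYP-D3(BJ)/def2-SVP, the barrier in electronic energy above the separated molecules in the gas phase comes to 4.7 kcal/mol at B3LYP-D3(BJ)/def2-SVP, 6.0 kcal/mol at M06-2X/6-31G(d), 3.1 kcal/mol at PBE0-D3(BJ)/def2-SVP and 8.7 kcal/mol at ωB97M-V/def2-TZVP. Going from B3LYP-D3(BJ)/def2-SVP to M06-2X/6-31G(d)//B3LYP-D3(BJ)/def2-SVP, in electronic energy in the gas phase, raises the barrier, counted from the separated molecules, by 1.3 kcal/mol, while going from B3LYP-D3(BJ)/def2-SVP to PBE0-D3(BJ)/def2-SVP//B3LYP-D3(BJ)/def2-SVP, in electronic energy in the gas phase, lowers the barrier, counted from the separated molecules, by 1.6 kcal/mol.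

Continuum media come last. The barrier, counted from the separated molecules, rises by 1.9 kcal/mol on the way from the gas phase into a conductor-like polarizable continuum model of toluene, at B3LYP-D3(BJ)/def2-SVP, in electronic energy, and the barrier, counted from the separated molecules, rises by 2.5 kcal/mol on the way from the gas phase into the SMD (solvation model based on density) continuum model of toluene, at B3LYP-D3(BJ)/def2-SVP, in electronic energy. Next, the barrier, counted from the separated molecules, rises by 3.5 kcal/mol on the way from the gas phase into a conductor-like polarizable continuum model of acetonitrile, at B3LYP-D3(BJ)/def2-SVP, in electronic energy, and the barrier, counted from the separated molecules, rises by 3.5 kcal/mol on the way from the gas phase into the SMD (solvation model based on density) continuum model of acetonitrile, at B3LYP-D3(BJ)/def2-SVP, in electronic energy.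

The step leads to the ring. The path ends with a reaction energy of -45.6 kcal/mol in electronic energy between the minima at the two ends of the path at ωB97M-V/def2-TZVP//B3LYP-D3(BJ)/def2-SVP in the gas phase. The same two minima show a reaction energy of -42.2 kcal/mol in electronic energy between the minima at the two ends of the path at B3LYP-D3(BJ)/def2-SVP in the gas phase. The step as a whole shows a reaction energy of -54.9 kcal/mol in electronic energy between the separate, relaxed molecules of the two sides at ωB97M-V/def2-TZVP//B3LYP-D3(BJ)/def2-SVP in the gas phase. For the overall energy change, the blind forecast of -35.0 kcal/mol for the reaction energy in electronic energy between the separate, relaxed molecules of the two sides at ωB97M-V/def2-TZVP//B3LYP-D3(BJ)/def2-SVP in the gas phase was 19.9 kcal/mol too high.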